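`[RhH2+:4]<-1<-2(<-[P:5](C)(CC[P:2]1(C)C)C)(<-[CH2:7]=[CH:8]2[C@H](NC([C@@H]1CNCCC1)=[O:3])CCC(=O)OC)<-[OH:6]C`

What sits on Rh4 in this step, and how tall is the climb for H4? Here is the step: `[RhH2+:4]<-1<-2(<-[P:5](C)(CC[P:2]1(C)C)C)(<-[CH2:7]=[CH:8]2[C@H](NC([C@@H]1CNCCC1)=[O:3])CCC(=O)OC)<-[OH:6]C>>[RhH+:4]<-1(<-[OH:6]C)(<-[P:5](C)(CC[P:2]1(C)C)C)[C@@H:8]([C@H](NC([C@@H]1CNCCC1)=[O:3])CCC(OC)=O)[CH3:7]`. Arrows in the drawing mark atoms through which ligands lend electrons to the metal, and arrows from neighbouring carbons stand for one side-on hold. In the starting complex Rh4 carries bis(dimethylphosphino)ethane and methanol. Rh4 also carries H4 and a second hydrogen, and it holds the alkene C7-C8 side-on. C7 is the end carbon, with two hydrogens of its own, while C8 bears the side chain, which holds an amide with oxygen O3, a ring containing one nitrogen, and a methyl ester. The system is a cation with one charge, computed without a counterion. A neural network potential named OrbMol v2 gave structures and energies. The alkene starts lined up with the bond from Rh4 to H4, so no turn is in the barrier. The step is a hydride shift from a cationic rhodium dihydride to the end carbon of a bound alkene. At the end of the drawing, C8 alone joins Rh4, C7 has become a methyl group, and the second hydrogen and the methanol oxygen remain on Rh4. C7-H4 forms, and Rh4-H4 and Rh4-C7 pass into an agostic contact. This is one step of the cycle, from a complex taken as already formed. Forms with the ligands rearranged were not computed.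

The forecaster had the kind of step, the drawing and a short note on the start, and no number. It reasoned that a cationic rhodium centre was electrophilic, that its hydrides were reactive, and that the strongly donating diphosphine weakened one metal-hydrogen bond. With the alkene already in line and little reorganisation needed, it pictured a short, early hydride shift over a low barrier. It noted that C8 stayed on the metal as a secondary alkyl near the phosphine methyl groups, which raised the barrier slightly, though positive charge on that substituted carbon in the saddle offset part of the cost. It took the driving force to be a carbon-hydrogen bond and a metal-carbon sigma bond replacing a metal-hydrogen bond and a weak alkene bond. The product had a vacant site beside the alkyl, it reasoned, and an agostic contact from the new methyl group or a contact with O3 recovered part of that loss, leaving moderate exothermicity. At the saddle it pictured H4 still mostly on the metal, with C7 still far from it.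

OrbMol v2 was fitted to ωB97M-V/def2-TZVPD, and a small network taught at this level on similar steps corrected its electronic energies. With that in hand, take the energies in order. Numbers mean gas-phase electronic energy, counted from the starting form. H4 faces a climb of 2.9 kcal/mol to the saddle point. The path was followed from a single starting conformer. On the barrier the forecaster offered 6.0 kcal/mol, which is 3.1 kcal/mol too high. The step ends 2.1 kcal/mol below its start. On end minus start the forecaster offered -12.0 kcal/mol, which is 9.9 kcal/mol too low. One barrier of the step, forward or back, lies near the method's error. Zero-point energy is left out of the electronic energies, and a hydrogen moves in this step.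

Now follow the atoms around the metal, H4 first. Rh4-H4 comes to 1.61 Å at the top of the barrier, against 1.57 Å in the starting form and 1.80 Å in the final form. The forecast of 1.66 Å for Rh4-H4 at the transition state proved 0.05 Å too long. The angle Rh4-H4-C7 reads about 90° at the top of the barrier, against 72° in the starting form and 98° in the final form. The saddle-point length of C7-H4 is left out, as the method fixes it less well. In the final form C7-H4 is 1.20 Å. The alkene carbons come next. Rh4-C7 runs from 2.24 Å in the starting form to 2.23 Å at the top of the barrier and to 2.29 Å in the final form. Rh4-C8 is 2.17 Å at the top of the barrier and 2.09 Å in the final form. In the starting form C8-C7 is 1.38 Å, at the top of the barrier 1.42 Å, in the final form 1.50 Å. Then come the phosphorus atoms. Rh4-P2 reads 2.33 Å at the top of the barrier, against 2.37 Å in the starting form and 2.25 Å in the final form. Rh4-P5 runs from 2.25 Å through 2.29 Å at the top of the barrier to 2.34 Å. At the end H4 and C7 are held by Rh4 in an agostic contact that is not drawn. One last distance lies away from the metal. The distance H6···O3 passes from 1.7 Å through 1.7 Å at the top of the barrier to 1.6 Å.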